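A student asks: "Which way round does the alkene with the cyclobutyl group add to this dipole, and how high is each barrier?"

Let us begin with the drawings. The dipole is `O=C1CC[N+:4](=[CH2:8])[N-:5]1`. Its methylene carbon C8 is doubly bonded to N4, which carries the positive charge. Next to N4 sits N5, which carries the negative charge and is bonded to the carbonyl carbon. Two methylene groups link that carbonyl carbon to N4. The dipole's ring holds five atoms. The alkene is `C1CC([CH:6]=[CH2:7])C1`. Its double bond joins C6, which bears the cyclobutyl group, to C7, a bare methylene end.

C8 must meet one alkene carbon and N5 the other, and that can happen in two ways. One way is drawn as `O=C1CC[N+:4](=[CH2:8])[N-:5]1.C1CC([CH:6]=[CH2:7])C1>>O=C1CC[N:4]2[CH2:8][C@@H:6](C3CCC3)[CH2:7][N:5]12`: here C8-C6 forms and N5-C7 forms. The other way is drawn as `O=C1CC[N+:4](=[CH2:8])[N-:5]1.C1CC([CH:6]=[CH2:7])C1>>O=C1CC[N:4]2[CH2:8][CH2:7][C@H:6](C3CCC3)[N:5]12`: here C8-C7 forms and N5-C6 forms. In both, C8-N4 drops to a single bond, and the alkene bond between C6 and C7 drops to a single bond. Each way can be taken endo or exo, the same bonds under two names. That makes four paths: the endo and the exo substituted carbon at carbon paths, and the endo and the exo substituted carbon at nitrogen paths.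

What might one guess from the structures alone? The forecaster reasoned that C8 would be the electron-poor end of the dipole. It reasoned that C7 would be the alkene's most nucleophilic site because the alkyl group should push electron density there. The forecaster expected that C8 would bond to C7 and that N5 would close onto C6. The reversed pairing should carry a distinctly higher barrier. The forecaster thought that a cyclobutyl group would offer no pi system for overlap with the dipole, and exo should therefore lie lower for both regiochemistries. The forecaster expected that the regiochemical split would be the larger effect. The forecaster expected that the exo path with the substituted carbon at nitrogen would come lowest, then its endo counterpart, then the exo and finally the endo path at carbon.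

Unless something else is named, an energy here is an electronic energy at ωB97M-V/def2-TZVP on geometries from B3LYP-D3(BJ)/def2-SVP in the gas phase and a barrier is counted from the separated molecules. On the order of the four, the blind forecast that the barriers would rise in the order the exo substituted carbon at nitrogen path, the endo substituted carbon at nitrogen path, the exo substituted carbon at carbon path and the endo substituted carbon at carbon path holds as far as the calculation tells them apart: in rising order of the barrier in electronic energy above the separated molecules at ωB97M-V/def2-TZVP//B3LYP-D3(BJ)/def2-SVP in the gas phase: the endo substituted carbon at nitrogen path, 8.5 kcal/mol, and the exo substituted carbon at nitrogen path, 8.5 kcal/mol, about the same; the exo substituted carbon at carbon path, 10.3 kcal/mol, and the endo substituted carbon at carbon path, 10.7 kcal/mol, about the same.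

Now follow each path to its transition state. By bond order is meant the Wiberg bond order in the IAO basis, at B3LYP-D3(BJ)/def2-SVP. Begin with the pairing that joins C8 to C6. The optimised structure shows lengths of 2.16 Å for C8-C6 and 2.22 Å for N5-C7 at the transition state of the endo substituted carbon at carbon path, and on average the two forming bonds stand at 37% of their change in bond order. Its exo counterpart has lengths of 2.16 Å for C8-C6 and 2.25 Å for N5-C7 at the transition state of the exo substituted carbon at carbon path, and on average the two forming bonds stand at 36% of their change in bond order. The other pairing joins C8 to C7. Here the calculation has lengths of 2.13 Å for C8-C7 and 2.37 Å for N5-C6 at the transition state of the endo substituted carbon at nitrogen path, and on average the two forming bonds stand at 34% of their change in bond order. The exo counterpart shows lengths of 2.15 Å for C8-C7 and 2.36 Å for N5-C6 at the transition state of the exo substituted carbon at nitrogen path, and on average the two forming bonds stand at 32% of their change in bond order.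

Now put the barriers side by side. Within the pairing at nitrogen, the barrier in electronic energy above the separated molecules at ωB97M-V/def2-TZVP//B3LYP-D3(BJ)/def2-SVP in the gas phase of the endo substituted carbon at nitrogen path and that of the exo substituted carbon at nitrogen path lie 0.0 kcal/mol apart, which counts as about the same. The endo substituted carbon at nitrogen path and the exo substituted carbon at nitrogen path lie too close to name a winner. Across the fork, the barrier in electronic energy above the separated molecules at ωB97M-V/def2-TZVP//B3LYP-D3(BJ)/def2-SVP in the gas phase of the endo substituted carbon at carbon path lies 2.2 kcal/mol above that of the endo substituted carbon at nitrogen path. On the same footing, the barrier in electronic energy above the separated molecules at ωB97M-V/def2-TZVP//B3LYP-D3(BJ)/def2-SVP in the gas phase of the exo substituted carbon at carbon path lies 1.8 kcal/mol above that of the endo substituted carbon at nitrogen path. The four paths show a range of 2.2 kcal/mol between the lowest and the highest value of the barrier in electronic energy above the separated molecules at ωB97M-V/def2-TZVP//B3LYP-D3(BJ)/def2-SVP in the gas phase in the series.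

What sets the transition states apart? The transition state is early in all four paths. For the balance between the two forming bonds, in rising order of the synchronicity at the transition state: the endo substituted carbon at nitrogen path, 0.76, and the exo substituted carbon at nitrogen path, 0.77, about the same; the exo substituted carbon at carbon path, 0.88, and the endo substituted carbon at carbon path, 0.89, about the same.

The energies can also be read at the level of the geometries. That reading shows a barrier of 2.7 kcal/mol in electronic energy above the separated molecules at B3LYP-D3(BJ)/def2-SVP in the gas phase on the exo substituted carbon at nitrogen path. Beside it stands a barrier of 3.0 kcal/mol in electronic energy above the separated molecules at B3LYP-D3(BJ)/def2-SVP in the gas phase on the endo substituted carbon at nitrogen path. Then there is a barrier of 6.1 kcal/mol in electronic energy above the separated molecules at B3LYP-D3(BJ)/def2-SVP in the gas phase on the endo substituted carbon at carbon path. The remaining path has a barrier of 6.0 kcal/mol in electronic energy above the separated molecules at B3LYP-D3(BJ)/def2-SVP in the gas phase on the exo substituted carbon at carbon path.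

Last comes the overall reaction: in rising order of the reaction energy in electronic energy between the separate, relaxed molecules of the two sides at ωB97M-V/def2-TZVP//B3LYP-D3(BJ)/def2-SVP in the gas phase: the endo substituted carbon at nitrogen path, -47.4 kcal/mol, and the exo substituted carbon at nitrogen path, -47.4 kcal/mol, about the same; the endo substituted carbon at carbon path, -45.4 kcal/mol, and the exo substituted carbon at carbon path, -45.4 kcal/mol, about the same. Does the reaction energy go along with the barrier here?

Among the four paths, in every pair that differs in both, the lower barrier in electronic energy above the separated molecules at ωB97M-V/def2-TZVP//B3LYP-D3(BJ)/def2-SVP in the gas phase goes with the lower reaction energy between the separate, relaxed molecules of the two sides.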